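I look for the bonds to make and break in `c1(c2[C@@]3(CC(C)=O)C(=C(c2cc([c:2]1)CC)N)C(c1c(cccc1O)C3=O)=O)OC[CH:9]=[CH2:7]>>c12c(O)cccc1C(=O)[C@]1(c3c4[c:2]([C@H:9]([CH2:7])CO4)c(CC)cc3C(N)=C1C2=O)CC(=O)C`. C9-C2 forms. No drawn bond breaks. C7-C9 drops to a single bond. As drawn, the step is a closure of a five-membered ring by an aryl radical at an allyl group.

What sits on the reacting atoms? C2 carries the radical as drawn and bears no hydrogen. Its two ring neighbours are the carbon with the ethyl group and the carbon with the allyl oxygen. C9 is the inner carbon of the double bond, and it is joined to the methylene on that oxygen. C7 is the terminal methylene. In the product C7 holds the radical and C9 is a stereocentre. The new ring runs through the oxygen and is fused to the benzene ring.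

I have two questions about the transition state. How far apart are C9 and C2 there? How much has C7-C9 changed there?

In the calculation I read a C9-C2 distance of 2.32 Å at the saddle, beside a C9-C2 separation of 1.53 Å at the end of the path. For the other bond I note C7-C9 measuring 1.32 Å at the path's start and a C7-C9 distance of 1.34 Å in the transition structure. The last picture has C7-C9 of length 1.48 Å at the end of the path.

Now I turn to the energy. How high is the barrier, and where does the step stop? For the energies, the scale is gas-phase electronic energy, from the starting minimum. OrbMol v2 (a neural network potential) provided energies and coordinates. The calculation gives a 2.5 kcal/mol barrier for this ring closure. For the whole step I write down a -32.9 kcal/mol reaction energy, between the two end minima. One initial conformer lies behind the barrier. The potential approximates ωB97M-V with def2-TZVPD.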